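`C[CH:2](C)[C:5](N)=[N+:6]=[CH-:9]`

Before trusting any story about a hydrogen that changes place, count the atoms it has to pass. The ring in which the bonds change has five members: C2, H2, C9, N6 and C5. In the reactant `C[CH:2](C)[C:5](N)=[N+:6]=[CH-:9]` the hydrogen H2 sits on C2, the carbon that carries two methyl groups. C2 is bonded to C5, which also bears the amino group. C5 is drawn doubly bonded to the positively charged N6, and N6 is drawn doubly bonded to C9, a terminal carbon with one hydrogen and a formal negative charge. In the product `C[C:2](C)=[C:5](N)[N:6]=[CH2:9]` the formal charges are gone and C9 has become a methylene end.

What has to happen is read off the two drawings. C2-H2 breaks. C9-H2 forms. C5-C2 rises to a double bond, and C5-N6 drops to a single bond. That is the bookkeeping, and bookkeeping says nothing about timing or cost.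

So what has to be known? Where do the atoms stand, and what is the energy, near the start of the stretch in which the bonds change? Where along that stretch does the transition state lie? How high is it? And do the two bonds to H2 change together or one after the other?

Two conventions come in ahead of any number. On energies: unless something else is named, an energy here is an electronic energy at B3LYP-D3(BJ)/def2-SVP in the gas phase, and a barrier is counted from the minimum at the reactant end of the path. On bonding: by bond order is meant the Wiberg bond order in the IAO basis, by charge the IAO charge.

Look now at H2 and its two carbon partners near the reactant end of the stretch. The calculation finds that at 2% of the stretch of the path in which the bonds change the electronic energy at B3LYP-D3(BJ)/def2-SVP in the gas phase is 10.8 kcal/mol above the minimum at the reactant end of the path, with C9-H2 at 2.36 Å (bond order 0.04), C2-H2 at 1.12 Å (0.88).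

The next thing to watch is the same pair of distances, one from H2 to the carbon it leaves and one to the carbon it is headed for, at a place around the middle of the stretch. There the calculation finds that at 51% of that stretch the energy is 18.6 kcal/mol, with C9-H2 at 1.91 Å (bond order 0.14), C2-H2 at 1.16 Å (0.77).

Is the top of the path already reached at that place? According to the calculation, the transition state lies at 70% of the stretch of the path in which the bonds change. What does H2 look like at the top itself? The calculation finds that at 70% of the stretch of the path in which the bonds change the electronic energy at B3LYP-D3(BJ)/def2-SVP in the gas phase is 23.1 kcal/mol above the minimum at the reactant end of the path, with C9-H2 at 1.56 Å (bond order 0.40), C2-H2 at 1.36 Å (0.51).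

A sceptic also asks whether the height depends on the method that supplies the energy. For the path itself the calculation gives a barrier of 23.1 kcal/mol in electronic energy above the minimum at the reactant end of the path at B3LYP-D3(BJ)/def2-SVP in the gas phase. On the same geometries, the second method gives a barrier of 22.1 kcal/mol in electronic energy above the minimum at the reactant end of the path at ωB97M-V/def2-TZVP//B3LYP-D3(BJ)/def2-SVP in the gas phase.

One question remains, the one about sequence at H2. On that the calculation finds that along the path C2-H2 and C9-H2 change together.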